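One bond has to be made and one has to be broken in `c1cc([C:4]([CH2:7][O:5][CH:2]=[CH2:3])=[CH2:9])ccn1>>c1cc([C:4](=[CH2:7])[CH2:9][CH2:3][CH:2]=[O:5])ccn1`: C3-C9 forms and O5-C7 breaks. Read along the reactant `[CH2:3]=[CH:2][O:5][CH2:7][C:4](=[CH2:9])c1ccncc1`, the six atoms concerned make an open chain: C3 is the methylene end of a vinyl group and is double-bonded to C2, C2 carries O5, O5 is joined to the methylene carbon C7, C7 is bound to C4, and C4 is double-bonded to the methylene carbon C9. C4 also bears the pyridine ring, attached through the carbon opposite the ring nitrogen; none of the ring atoms is labelled, and the ring keeps all of its bonds as drawn. The chain ends, C3 and C9, are the two atoms that have to meet, and O5-C7, the bond at the middle of the chain, breaks. C3 and C9 each spend a valence on the new bond C3-C9, so C3-C2 drops to a single bond and C4-C9 drops to a single bond. O5 and C7 each have a valence freed by the loss of O5-C7, so C2-O5 rises to a double bond and C7-C4 rises to a double bond. This count leads to the product `[CH2:7]=[C:4]([CH2:9][CH2:3][CH:2]=[O:5])c1ccncc1`: an aldehyde at C2 with O5 as its oxygen, a terminal alkene with C7 as its methylene end on C4, and C9 and C3 as the two-carbon link between C4 and C2. In the reactant C7 is single-bonded and C9 double-bonded to C4; in the product the roles are exchanged. In the calculation the reacting atoms at the saddle point, C2, C3, C9, C4, C7 and O5, form a ring of six atoms in a boat shape. The structures alone establish this bookkeeping; the height of the barrier needs the calculation. Each number in a solvent rests on single points at the gas-phase geometries, in electronic energy at B3LYP-D3(BJ)/def2-SVP, and is set against the gas phase; the barrier is counted from the minimum at the reactant end of the path; up to 0.5 kcal/mol counts as about the same. The calculation gives this rearrangement a barrier of 29.3 kcal/mol in the gas phase. In the conductor-like model acetonitrile lowers the barrier by 0.7 kcal/mol and toluene lowers it by 0.4 kcal/mol: the second counts as about the same as in the gas phase. In SMD acetonitrile lowers the barrier by 0.9 kcal/mol and toluene lowers it by 0.8 kcal/mol. The conductor-like model and SMD lie within 0.5 kcal/mol of each other in the barrier, for each solvent. Charges are IAO charges. The labelled atoms are the vinyl carbons C2 and C3, the ether oxygen O5, the ring-bearing carbon C4 and its two methylene neighbours C7 and C9, and at them C3-C9 forms, O5-C7 breaks, C2-O5 rises to a double bond, C7-C4 rises to a double bond, C3-C2 drops to a single bond and C4-C9 drops to a single bond. At the transition state the labelled atoms bear 0.14 e more charge, signs aside, than at the reactant end of the path. Take 100 steps computed alike whose labelled atoms bear over 0.10 e more charge, signs aside, at the transition state: acetonitrile in the conductor-like model lowers the barrier in 64 of them, leaves it about the same in 20 and raises it in 16; this step is among the 64 with the lower barrier; in SMD acetonitrile lowers this step's barrier.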